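`C[C:4]1=[C:6](Oc2ccccc2)[O:3][C:5](=[O:2])[C:8]1=[O:1]`

What has to happen to this ring for C5 and O2 to leave it as carbon monoxide?

Start with the bonds that have to be made and broken, and read them off the reaction as drawn: `C[C:4]1=[C:6](Oc2ccccc2)[O:3][C:5](=[O:2])[C:8]1=[O:1]>>C[C:4]([C:6](Oc1ccccc1)=[O:3])=[C:8]=[O:1].[C-:5]#[O+:2]`. Two bonds break, O3-C5 and C5-C8. These are the two ring bonds that hold C5, the carbon that carries O2. No new pair of atoms is joined: every other change happens between atoms that are already bonded.

As drawn, from left to right, this step is a loss of carbon monoxide from a furan-2,3-dione to an alpha-oxoketene.

Take the left side slowly. The ring has five atoms: C4, C6, O3, C5 and C8. C4 bears the methyl group, C6 bears the phenoxy group, and C8 carries O1. Now the right side. The ring is gone, and C5 and O2 stand alone as carbon monoxide, so C5-O2 rises to a triple bond. Everything else stays in the other fragment, and nothing is added from outside. There C4-C6 drops to a single bond. O3 was a ring member between C5 and C6; now it is bonded to C6 alone, and O3-C6 rises to a double bond. C6 keeps the phenoxy group, which gives an ester group. C8-C4 rises to a double bond. C8-O1 is drawn double on both sides, so C8 ends up with two double bonds, one to C4 and one to O1. C4 keeps its methyl group. No bond of the phenyl ring and no bond of the methyl group stands among the changes. Bond orders are Wiberg bond orders in the IAO basis.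

Two questions stay open. Where on the path does the transition state lie? And do O3-C5 and C5-C8 break together or one after the other?

One convention before we go on: unless something else is named, an energy here is an electronic energy at B3LYP-D3(BJ)/def2-SVP in the gas phase, and a barrier is counted from the minimum at the reactant end of the path.

Take the two ring bonds that hold C5 and keep your eye on them. In the calculation, at 3% of the stretch of the path in which the bonds change the electronic energy at B3LYP-D3(BJ)/def2-SVP in the gas phase is 5.2 kcal/mol above the minimum at the reactant end of the path, with O3-C5 at 1.53 Å (bond order 0.79), C5-C8 at 1.58 Å (0.86).

Now move on to the top of the path, the saddle point. The transition state lies at 49% of the stretch of the path in which the bonds change, and judged by how far the bond changes have come, the transition state is late. For C5 and its two ring neighbours, at 49% of the stretch of the path in which the bonds change the electronic energy at B3LYP-D3(BJ)/def2-SVP in the gas phase is 20.6 kcal/mol above the minimum at the reactant end of the path, with O3-C5 at 2.12 Å (bond order 0.21), C5-C8 at 2.00 Å (0.41).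

The height of that saddle point is the barrier of the step. The calculation finds a barrier in electronic energy above the minimum at the reactant end of the path at B3LYP-D3(BJ)/def2-SVP in the gas phase that comes to 20.6 kcal/mol. Beside it stands a barrier in electronic energy above the minimum at the reactant end of the path at ωB97M-V/def2-TZVP//B3LYP-D3(BJ)/def2-SVP in the gas phase that comes to 19.8 kcal/mol.

Back to the second question: do the two bonds on C5 go together? Along the path C5-C8 lags behind O3-C5. On the same stretch, O3-C5 reaches half of its change at 21% of the stretch of the path in which the bonds change, and C5-C8 reaches half of its change at 47% of that stretch.

Now cross to the far side of the saddle point and look once more at what still ties C5 to O3 and to C8. There, at 76% of the stretch of the path in which the bonds change the electronic energy at B3LYP-D3(BJ)/def2-SVP in the gas phase is 17.7 kcal/mol above the minimum at the reactant end of the path, with O3-C5 at 2.35 Å (bond order 0.10), C5-C8 at 2.39 Å (0.14). The point at 76% of that stretch is not the path's end: its energy stands 8.4 kcal/mol above the minimum at the product end of the path. The step comes with a 9.3 kcal/mol reaction energy in electronic energy between the minima at the two ends of the path at B3LYP-D3(BJ)/def2-SVP in the gas phase.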